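What has to happen to the bonds in `CC(=O)OC[C:1]1=[C:4](C)[O:3][C:5](=[O:8])[C:6]1=[O:2]>>CC(=O)OC[C:1]([C:4](C)=[O:3])=[C:6]=[O:2].[C-:5]#[O+:8]`, and how high is the barrier for it?

Start with the bonds, reading the two sides of the arrow against each other. The bonds O3-C5 and C5-C6 break. No bond forms between atoms that were apart. Both of these cuts are at C5, so C5 leaves the ring with O8 still attached, and that pair is the carbon monoxide on the right of the arrow.

Now take each broken end in turn. C5-O8 is a double bond in the reactant and rises to a triple bond in the free molecule. O3 is bonded to C4 and C5 in the ring. With C5 gone, O3-C4 rises to a double bond, and O3 ends up as the carbonyl oxygen of an acetyl group on C1. At the other cut, C6 keeps O2 and C1 as its two neighbours. C6-C1 rises to a double bond, and C1-C4 drops to a single bond. C6-O2 is drawn as a double bond on both sides, so C1, C6 and O2 make up the ketene unit of the other product.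

Step back and look at the whole structure. The reactant is a five-membered ring with one oxygen among its members, and this step opens it. One molecule goes in and two come out, and every atom of the reactant reappears in one of them. The acetoxymethyl group on C1 and the methyl group on C4 stay on those atoms and take no part in the bond changes.

That leaves your second question: how much energy does it take to reach the saddle point between the ring and this pair of products?

No structure was relaxed in a solvent: each number there rests on single points at the gas-phase geometries and is set against the gas phase; energies are electronic, at B3LYP-D3(BJ)/def2-SVP, the barrier counted from the minimum at the reactant end of the path; 0.5 kcal/mol or less counts as about the same. For this step the calculation gives a barrier of 31.2 kcal/mol in the gas phase. For acetonitrile, the conductor-like model raises the barrier by 2.9 kcal/mol; SMD raises it by 4.2 kcal/mol. For toluene, the conductor-like model raises the barrier by 1.6 kcal/mol; SMD raises it by 2.7 kcal/mol. Acetonitrile leaves the barrier 1.3 kcal/mol above where toluene leaves it, both in the conductor-like model. By charge is meant the IAO charge. The labelled atoms, as drawn in the reactant, are the ring carbons C1, C4, C5 and C6, the ring oxygen O3 and the carbonyl oxygens O2 and O8; at them O3-C5 and C5-C6 break, O3-C4 and C6-C1 rise to double bonds, C5-O8 rises to a triple bond, and C1-C4 drops to a single bond. Signs aside, the labelled atoms bear about as much charge at the transition state as at the reactant end of the path. In every 100 steps computed alike whose labelled atoms bear about as much charge, signs aside, at the transition state, acetonitrile in the conductor-like model lowers the barrier in 47, raises it in 18 and leaves it about the same in 35: this step belongs to the 18 with the higher barrier; in SMD acetonitrile raises this step's barrier.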